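Which groups sit on or next to the reacting atoms? The reaction as drawn is `O=[N+]([O-])c1cccc([N:7]=[N+:3]=[N-:8])c1.C1[CH:4]=[CH:9]1>>O=[N+]([O-])c1cccc([N:7]2[N:3]=[N:8][C@H:9]3C[C@@H:4]23)c1`. As drawn, from left to right, this step is a 1,3-dipolar cycloaddition of an azide to an alkene.

What carries the azide group? In `[N-:8]=[N+:3]=[N:7]c1cccc([N+](=O)[O-])c1`, a chain of three nitrogens stands on a benzene ring. N7 is the nitrogen bonded to that ring, N3 is the central nitrogen with the formal positive charge, and N8 is the terminal nitrogen with the formal negative charge and no substituent. The ring carbon bearing N7 is separated by one ring carbon from the carbon bearing a nitro group, which places the nitro group meta to the azide group.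

What does the alkene bring? `[CH:9]1=[CH:4]C1` is cyclopropene, a ring of three carbons. C4 and C9 are joined by the double bond, and each bears one hydrogen. The third ring atom is a methylene carbon without a label, bonded to both. No substituent sits on C4 or C9.

Which bonds change? Two bonds form: N7-C4 and N8-C9. N7-N3 drops to a single bond, and C4-C9 drops to a single bond. N8-N3 is drawn as a double bond on both sides of the arrow.

What is new in `O=[N+]([O-])c1cccc([N:7]2[N:3]=[N:8][C@H:9]3C[C@H:4]32)c1`? A five-membered ring of N7, N3, N8, C9 and C4 now shares C4-C9 with the three-membered carbon ring. N7 bears the nitrophenyl group, N3 and C4. C4 and C9 are drawn as stereocentres, each with one hydrogen, the methylene carbon and a new bond to nitrogen. The formal charges on N3 and N8 are gone.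

On geometries from B3LYP-D3(BJ)/def2-SVP throughout: electronic energies in the gas phase, with barriers from the separated molecules. 14.1 kcal/mol at B3LYP/def2-SVP, 8.7 kcal/mol at B3LYP-D3(BJ)/def2-SVP: this step's barrier moves by -5.4 kcal/mol between the two. For that change the class's median is -7.8 kcal/mol over 443 steps computed alike; eight of ten lie between -9.4 kcal/mol and -6.3 kcal/mol; this step lies over the upper end of that span. What to allow for on a next step of this class computed alike: 1.6 kcal/mol around the barrier at B3LYP/def2-SVP with the class's median added, as in eight of ten or more of these steps. This step's own sum, 6.3 kcal/mol, misses its barrier at B3LYP-D3(BJ)/def2-SVP by 2.4 kcal/mol: more than the allowance.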